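Cyano member: `N#C/[CH:7]=[CH:3]/[CH:4]=[CH2:5].C[N:9]=[O:6]>>C[N:9]1[C@H:7](C#N)[CH:3]=[CH:4][CH2:5][O:6]1`. Hydrogen member: `[CH2:7]=[CH:3][CH:4]=[CH2:5].C[N:9]=[O:6]>>C[N:9]1[CH2:7][CH:3]=[CH:4][CH2:5][O:6]1`.

The pair shown is made of two reactions of a single class: from left to right as drawn, a hetero-Diels-Alder reaction of a diene with a heterodienophile each time.

Same in both: on the left stands the heterodienophile, with methyl on N9 and a double bond between N9 and O6, and beside it a diene chain running C7, C3, C4, C5, with double bonds at C7-C3 and C4-C5. On the right stands one molecule each time, a six-membered ring running N9, C7, C3, C4, C5, O6. Two bonds form: C7-N9 and C5-O6. N9-O6, C7-C3 and C4-C5 each drop to a single bond, and C3-C4 rises to a double bond. The one change between the members sits on C7, an atom whose bonds change. In the cyano member the cyano group is on C7, a diene end on the left; on the right it is still on C7, now the ring carbon bonded to N9. In the hydrogen member a hydrogen takes that place on both sides.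

Which member has the lower, that is the more negative, reaction energy is said only for differences above 1.0 kcal/mol; neither the kind of energy nor the level changes: each number is an electronic reaction energy at B3LYP-D3(BJ)/def2-SVP; structures are not part of the comparison: reactants and products are the gas-phase ones in both media; for both members the reaction energy is taken between the separate, relaxed molecules of the two sides, right-hand side less left-hand side.

The cyano member has a reaction energy of -29.0 kcal/mol in the gas phase, the hydrogen member one of -36.1 kcal/mol; the two differ by 7.1 kcal/mol, with the hydrogen member the lower.

In a conductor-like polarizable continuum model of toluene the cyano member shows a reaction energy of -27.5 kcal/mol, the hydrogen member one of -35.3 kcal/mol; the two differ by 7.8 kcal/mol, with the hydrogen member the lower.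

On paper, the hydrogen member's reaction forwards and the cyano member's backwards add up to an exchange, whose energy is the hydrogen member's reaction energy less the cyano member's.

From the gas phase to the conductor-like model of toluene, +1.5 kcal/mol is the shift of the cyano member's reaction energy and +0.8 kcal/mol that of the hydrogen member's; the difference was -7.1 kcal/mol and becomes -7.8 kcal/mol: a change of 0.7 kcal/mol.

Within the class (479 counted pairs from 470 reactions), this change of medium shifts a reaction energy by 1.1 kcal/mol and the difference within a pair by 0.3 kcal/mol, median sizes; in eight pairs out of ten the difference changes by at most 0.7 kcal/mol; ranking is possible in the gas phase for 337 pairs: in the conductor-like model of toluene the ranking comes out the same in 324, opposite in none, too close to call in 13; this pair was itself counted.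

On a further pair from this class, the difference in the conductor-like model of toluene can be put equal to the one in the gas phase, a rule that is off by 0.7 kcal/mol or less eight times out of ten; of the 337 ranked pairs the ranking survives in 324; one reaction energy alone shifts by 1.1 kcal/mol in the median, at least double the 0.3 kcal/mol of a difference; agreement between the two settings is counted; the accuracy of the continuum model is a separate matter.

Carried over unchanged, this pair's difference would be off by 0.7 kcal/mol, within the 0.7 kcal/mol allowed; the ranking is the same both times: the hydrogen member lies lower in the gas phase and in the conductor-like model of toluene.

How often such an estimate holds was counted on some computed cases of the class; for further cases it may hold less often.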